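A: In `CCOC(=O)C[C:4](C)([CH3:8])[S@:2](C)=[O:9]>>CCOC(=O)C[C:4](C)=[CH2:8].C[S:2][OH:9]`, H8-O9 has to form, and H8-C8 and C4-S2 have to break.

B: What does each of those atoms carry on the left?

A: C4 bears S2, C8, a second methyl group and the methylene that leads to the ester group. C8 is a methyl carbon, and H8 is one of its hydrogens. S2 bears O9 and a methyl group of its own, and it is drawn as a stereocentre.

B: And on the right?

A: Two molecules. C8-C4 rises to a double bond in `[CH2:8]=[C:4](C)CC(=O)OCC`. S2, O9 and H8 end up in `C[S:2][OH:9]`, where O9 bears the former H8 and the sulfur-oxygen bond is drawn single. Neither the ester group nor the methyl group on S2 takes part in these changes as drawn.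

B: So H8 moves from C8 to O9, and S2 parts from C4, taking O9 along. What is the step called?

A: As drawn, from left to right, this step is a sulfoxide syn elimination.

B: What are the terms of the calculation?

A: The level is B3LYP-D3(BJ)/def2-SVP in the gas phase, the energies are given in electronic energy and a barrier is counted from the minimum at the reactant end of the path, unless something else is named. By bond order is meant the Wiberg bond order in the IAO basis, by charge the IAO charge.

B: Then start near the reactant end of the path. Which atoms do we watch?

A: Take H8 and C4-S2: once 2% of the stretch of the path in which the bonds change lies behind, the electronic energy at B3LYP-D3(BJ)/def2-SVP in the gas phase has come to 6.4 kcal/mol above the minimum at the reactant end of the path; H8-O9 measures 2.03 Å (bond order 0.05), H8-C8 measures 1.11 Å (0.90), C4-S2 measures 2.03 Å (0.73).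

B: Where does the transition state lie?

A: The transition state lies at 57% of the stretch of the path in which the bonds change.

B: How high is it?

A: The climb to it comes out as a 22.2 kcal/mol barrier at B3LYP-D3(BJ)/def2-SVP in the gas phase, in electronic energy, above the minimum at the reactant end of the path. Beside that, the calculation gives a 34.6 kcal/mol barrier at ωB97M-V/def2-TZVP//B3LYP-D3(BJ)/def2-SVP in the gas phase, in electronic energy, above the minimum at the reactant end of the path.

B: Which of H8-C8 and H8-O9 has come further there?

A: At the transition state, H8-C8 and H8-O9 are about equally far along.

B: And how far has the whole set of bond changes come at that point?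

A: Judged by how far the bond changes have come at the transition state, 51% on average (under 40% early, over 60% late), the transition state is central; the per cent of the stretch says where it lies on the way, which is another measure.

B: Do H8-C8 and H8-O9 change together or one after the other?

A: Along the path H8-C8 and H8-O9 change together. Along the path the bonds change in one stage.

B: What do H8 and C4-S2 look like past the transition state?

A: Back to them: once 76% of the stretch of the path in which the bonds change lies behind, the electronic energy at B3LYP-D3(BJ)/def2-SVP in the gas phase has come to 13.3 kcal/mol above the minimum at the reactant end of the path; H8-O9 measures 1.00 Å (bond order 0.74), H8-C8 measures 1.73 Å (0.12), C4-S2 measures 2.63 Å (0.13). At 76% of that stretch the path is not yet at its end: the energy there lies 9.9 kcal/mol above the minimum at the product end of the path. Overall, the calculation puts the step at a 3.4 kcal/mol reaction energy at B3LYP-D3(BJ)/def2-SVP in the gas phase, in electronic energy, between the minima at the two ends of the path. A basis as small as def2-SVP describes oxidised sulfur poorly. This step's reaction energy is better taken from ωB97M-V/def2-TZVP, which on the same geometries gives +11.8 kcal/mol.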